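Which bonds have to be made and broken in `COC(=O)C[N+:2]([CH-:1][C:6](C)=[CH2:9])=[CH2:3]>>COC(=O)C[N:2]1[CH:1]=[C:6](C)[CH2:9][CH2:3]1`? Compare the two sides and you find that one bond forms, C3-C9, joining the two methylene ends of the molecule. Is anything lost outright? Nothing is: every bond drawn on the left is still there on the right, and the other changes are changes of order. N2-C3 drops to a single bond, C6-C9 drops to a single bond, and C1-C6 rises to a double bond. On the left, N2 carries a formal plus charge and C1 a formal minus charge. On the right, in `COC(=O)C[N:2]1[CH:1]=[C:6](C)[CH2:9][CH2:3]1`, both charges are gone, and N2, C1, C6, C9 and C3 make a ring of five atoms. The methyl group stays on C6, and the side chain with the ester group stays on N2.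

The step drawn here, read from left to right, is a 1,5-electrocyclisation of a C-vinyl azomethine ylide.

What can a calculation add to the drawing? It supplies a saddle point between those two structures, optimised along with the minima on both sides at B3LYP-D3(BJ)/def2-SVP. Every other level you meet today is a single point on those geometries. That leaves you with three open questions. How high is the barrier? How far does that number differ from level to level? And what happens to the reaction energy?

Let us fix the ground rules: the level is B3LYP-D3(BJ)/def2-SVP in the gas phase, the energies are given in electronic energy and a barrier is counted from the reactant at its lowest located minimum, unless something else is named. Now, how high is the saddle point? You start from a barrier of 10.0 kcal/mol at B3LYP-D3(BJ)/def2-SVP in the gas phase, in electronic energy, above the reactant at its lowest located minimum.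

What do the single points say? You have four of them to look at. The first brings a barrier of 8.9 kcal/mol at M06-2X/6-31G(d)//B3LYP-D3(BJ)/def2-SVP in the gas phase, in electronic energy, above the reactant at its lowest located minimum. The second brings a barrier of 9.9 kcal/mol at ωB97X-D/6-311+G(d,p)//B3LYP-D3(BJ)/def2-SVP in the gas phase, in electronic energy, above the reactant at its lowest located minimum. The third gives a barrier of 10.0 kcal/mol at PBE0-D3(BJ)/def2-TZVP//B3LYP-D3(BJ)/def2-SVP in the gas phase, in electronic energy, above the reactant at its lowest located minimum. The fourth gives a barrier of 9.5 kcal/mol at ωB97M-V/def2-TZVP//B3LYP-D3(BJ)/def2-SVP in the gas phase, in electronic energy, above the reactant at its lowest located minimum.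

Now the reaction energies, taken in the same order. Your starting value is a -41.4 kcal/mol reaction energy at B3LYP-D3(BJ)/def2-SVP in the gas phase, in electronic energy, between the reactant and the product, each at its lowest located minimum. The first single point brings a -49.9 kcal/mol reaction energy at M06-2X/6-31G(d)//B3LYP-D3(BJ)/def2-SVP in the gas phase, in electronic energy, between the reactant and the product, each at its lowest located minimum. The second brings a -47.2 kcal/mol reaction energy at ωB97X-D/6-311+G(d,p)//B3LYP-D3(BJ)/def2-SVP in the gas phase, in electronic energy, between the reactant and the product, each at its lowest located minimum. The third gives a -44.6 kcal/mol reaction energy at PBE0-D3(BJ)/def2-TZVP//B3LYP-D3(BJ)/def2-SVP in the gas phase, in electronic energy, between the reactant and the product, each at its lowest located minimum. The fourth gives a -47.3 kcal/mol reaction energy at ωB97M-V/def2-TZVP//B3LYP-D3(BJ)/def2-SVP in the gas phase, in electronic energy, between the reactant and the product, each at its lowest located minimum.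

Back to the barrier, then. How far does each single point stand from the value you started with? Take them once more in the same order. To begin, in electronic energy in the gas phase, the change from B3LYP-D3(BJ)/def2-SVP to M06-2X/6-31G(d)//B3LYP-D3(BJ)/def2-SVP lowers the barrier, counted from the reactant at its lowest located minimum, by 1.1 kcal/mol. Next, in electronic energy in the gas phase, the change from B3LYP-D3(BJ)/def2-SVP to ωB97X-D/6-311+G(d,p)//B3LYP-D3(BJ)/def2-SVP moves the barrier, counted from the reactant at its lowest located minimum, by 0.1 kcal/mol: the two values count as about the same. Then, in electronic energy in the gas phase, the change from B3LYP-D3(BJ)/def2-SVP to PBE0-D3(BJ)/def2-TZVP//B3LYP-D3(BJ)/def2-SVP moves the barrier, counted from the reactant at its lowest located minimum, by 0.0 kcal/mol: the two values count as about the same. Finally, in electronic energy in the gas phase, the change from B3LYP-D3(BJ)/def2-SVP to ωB97M-V/def2-TZVP//B3LYP-D3(BJ)/def2-SVP moves the barrier, counted from the reactant at its lowest located minimum, by 0.5 kcal/mol: the two values count as about the same.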